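`C[C@@H:7]1[CH:1]=[C:4](C=O)[O:2]1`

A methyl group sits on C7 and a formyl group on C4 in the reaction `C[C@@H:7]1[CH:1]=[C:4](C=O)[O:2]1>>C/[CH:7]=[CH:1]/[C:4](C=O)=[O:2]`. As drawn, from left to right, this step is a four-electron ring opening of a 2H-oxete. The reactant `C[C@@H:7]1[CH:1]=[C:4](C=O)[O:2]1` is a four-membered ring of O2, C7, C1 and C4, with a double bond between C1 and C4. C7 is a stereocentre and carries one hydrogen beside its methyl group. C1 also carries one hydrogen, and C4 is bonded to O2, C1 and the formyl carbon. The product `C/[CH:7]=[CH:1]/[C:4](=[O:2])C=O` is an open chain: C4 is now a ketone carbon bonded directly to the formyl group, and C1 and C7 form a trans alkene with the methyl group on C7. O2-C7 breaks. O2-C4 rises to a double bond, C1-C7 rises to a double bond, and C4-C1 drops to a single bond. Barriers are told in electronic energy, at B3LYP-D3(BJ)/def2-SVP; the zero of every barrier is the reactant at its lowest located minimum; every structure stays as optimised in the gas phase; a solvent model changes the energy alone. This step's barrier is 23.3 kcal/mol in the gas phase and 21.8 kcal/mol in a conductor-like polarizable continuum model of acetonitrile; the shift with the change of medium is -1.5 kcal/mol. Looking at all 318 counted steps of this class, the barrier shifts by a median of -1.7 kcal/mol, in eight of ten steps by -2.4 kcal/mol to -0.8 kcal/mol; this step, itself counted, lies within that span. If a further step of this class is in question, its barrier in the gas phase less 1.7 kcal/mol stands for the one in the conductor-like model of acetonitrile; the margin on that is 0.9 kcal/mol, the farthest that the span runs from its median; the margin is as wide as the shift scatters in the class and says nothing of a model's accuracy; at 0.9 kcal/mol the margin is over half of the median's 1.7 kcal/mol: the rule says which way the barrier shifts rather than how far. On the present step 23.3 kcal/mol less 1.7 kcal/mol comes out at 21.6 kcal/mol; in the conductor-like model of acetonitrile the calculation finds 21.8 kcal/mol, a distance of 0.2 kcal/mol, inside the margin; the barrier in the gas phase, left as it is, lies 1.5 kcal/mol from the value computed in the conductor-like model of acetonitrile.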